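All the bond changes in this reaction sit in one ring of five atoms, and the 4-bromophenyl member lays it out as a drawn equation: `c1ccc([N+:8](=[CH2:1])[O-:2])cc1.Brc1ccc([C:4]#[CH:9])cc1>>Brc1ccc([C:4]2=[CH:9][O:2][N:8](c3ccccc3)[CH2:1]2)cc1`. The nitrone `c1ccc([N+:8](=[CH2:1])[O-:2])cc1` gives three of those atoms: the methylene carbon C1, the nitrogen N8, which carries a phenyl group and the formal plus charge, and the oxygen O2, which carries the formal minus charge. The alkyne `Brc1ccc([C:4]#[CH:9])cc1` gives the other two: C4, which holds the aryl group, and the end carbon C9, which holds a hydrogen.

Read the two sides of the equation and the work of the step is plain. Two bonds form, C1-C4 and O2-C9. As drawn, no bond breaks outright. C1-N8 drops to a single bond, and C4-C9 drops to a double bond. The drawn product ring runs C4, C9, O2, N8, C1 and back to C4, and the formal charges are gone from it: N8 and O2 are both neutral as drawn.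

Six members share all of this. The nitrone is the same in each of them, phenyl group included, and C9 holds its hydrogen in each. One thing changes: the group on C4. That puts the change directly on one of the five ring atoms, on a carbon that takes part in a new bond.

Five of the groups are aryl rings and one is saturated. In the 4-bromophenyl group, a bromine stands on the ring carbon opposite the point of attachment. The 4-pyridyl group, in the alkyne `C#Cc1ccncc1`, has a ring nitrogen at that same opposite place. The 3,5-difluorophenyl group has two fluorines, neither of them on a carbon next to the point of attachment. The 2-fluorophenyl group has one fluorine on a carbon next to the point of attachment. The pentafluorophenyl group, in the alkyne `C#Cc1c(F)c(F)c(F)c(F)c1F`, has fluorine on every free ring carbon, both of those neighbouring carbons included. The 1,3-dioxolan-2-yl group stands apart, as the alkyne `C#CC1OCCO1` shows: a saturated ring of three carbons and two oxygens, tied on through the carbon between the two oxygens. Among the aryl rings, the members sort by what stands beside the point of attachment: fluorine on both sides in one, fluorine on one side in another, and hydrogen on both sides in the remaining three.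

How high is the climb to the transition state for each group, and which other quantity changes from member to member along with it? Here the level is ωB97M-V/def2-TZVP//B3LYP-D3(BJ)/def2-SVP in the gas phase, energies are told in electronic energy and a barrier is measured from the complex of the two partners, save where something else is named.

Begin with the two rings that carry halogen away from the point of attachment: the barrier in electronic energy above the complex of the two partners at ωB97M-V/def2-TZVP//B3LYP-D3(BJ)/def2-SVP in the gas phase for the 4-bromophenyl member, 17.6 kcal/mol, and that for the 3,5-difluorophenyl member, 17.0 kcal/mol, are about the same. The ring nitrogen and the saturated ring make the next pair: the barrier in electronic energy above the complex of the two partners at ωB97M-V/def2-TZVP//B3LYP-D3(BJ)/def2-SVP in the gas phase for the 4-pyridyl member, 16.1 kcal/mol, and that for the 1,3-dioxolan-2-yl member, 15.2 kcal/mol, are about the same. The two groups with fluorine beside the point of attachment make the third pair: the barrier in electronic energy above the complex of the two partners at ωB97M-V/def2-TZVP//B3LYP-D3(BJ)/def2-SVP in the gas phase for the pentafluorophenyl member, 17.4 kcal/mol, and that for the 2-fluorophenyl member, 17.0 kcal/mol, are about the same. Across all six the calculation finds a range of 2.4 kcal/mol between the lowest and the highest value of the barrier in electronic energy above the complex of the two partners at ωB97M-V/def2-TZVP//B3LYP-D3(BJ)/def2-SVP in the gas phase in the series. Next to it stands a range of 3.4 kcal/mol between the lowest and the highest value of the barrier in electronic energy above the complex of the two partners at B3LYP-D3(BJ)/def2-SVP in the gas phase in the series.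

How far have the new bonds come at the top of the climb? By bond order is meant the Wiberg bond order in the IAO basis, by charge the IAO charge, at B3LYP-D3(BJ)/def2-SVP. The transition state is early in all six members. Which of the two new bonds has come further? At the transition state of the pentafluorophenyl member, O2-C9 and C1-C4 are about equally far along, and at the transition state of the 4-pyridyl member, O2-C9 and C1-C4 are about equally far along. The group with the two oxygens gives a saddle point with 2.19 Å for C1-C4 and 2.19 Å for O2-C9 at the transition state of the 1,3-dioxolan-2-yl member.

The carbon that O2 reaches is C9, and it holds a hydrogen in every member. What charge does it carry across three unlike groups? The calculation has a charge of -0.10 e on C9 at the transition state of the pentafluorophenyl member, a charge of -0.13 e on C9 at the transition state of the 4-bromophenyl member and a charge of -0.15 e on C9 at the transition state of the 1,3-dioxolan-2-yl member.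

The next distance to read across all six is C1-C4, the new bond on the carbon that holds the varied group. In rising order of the length of C1-C4 at the transition state: the 1,3-dioxolan-2-yl member, 2.19 Å; the 2-fluorophenyl member, 2.26 Å, and the 4-bromophenyl member, 2.26 Å, and the 3,5-difluorophenyl member, 2.28 Å, and the 4-pyridyl member, 2.28 Å, about the same; the pentafluorophenyl member, 2.33 Å. Does that distance go along with the barrier? Among the six members, in every pair that differs in both, the lower barrier in electronic energy above the complex of the two partners at ωB97M-V/def2-TZVP//B3LYP-D3(BJ)/def2-SVP in the gas phase goes with the shorter C1-C4 distance at the transition state; in one further pair the barrier differs though that distance does not.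

Now the two ends of the path. Every product holds the same ring, with its own group on C4. For the two rings with halogen away from the point of attachment, the calculation gives a reaction energy of -46.0 kcal/mol in electronic energy between the minima at the two ends of the path at ωB97M-V/def2-TZVP//B3LYP-D3(BJ)/def2-SVP in the gas phase for the 4-bromophenyl member and a reaction energy of -46.7 kcal/mol in electronic energy between the minima at the two ends of the path at ωB97M-V/def2-TZVP//B3LYP-D3(BJ)/def2-SVP in the gas phase for the 3,5-difluorophenyl member. The ring nitrogen and the saturated ring come out at a reaction energy of -47.4 kcal/mol in electronic energy between the minima at the two ends of the path at ωB97M-V/def2-TZVP//B3LYP-D3(BJ)/def2-SVP in the gas phase for the 4-pyridyl member and a reaction energy of -48.6 kcal/mol in electronic energy between the minima at the two ends of the path at ωB97M-V/def2-TZVP//B3LYP-D3(BJ)/def2-SVP in the gas phase for the 1,3-dioxolan-2-yl member. The third pair has a reaction energy of -46.7 kcal/mol in electronic energy between the minima at the two ends of the path at ωB97M-V/def2-TZVP//B3LYP-D3(BJ)/def2-SVP in the gas phase for the pentafluorophenyl member and a reaction energy of -45.8 kcal/mol in electronic energy between the minima at the two ends of the path at ωB97M-V/def2-TZVP//B3LYP-D3(BJ)/def2-SVP in the gas phase for the 2-fluorophenyl member. Does the reaction energy go along with the barrier? Among the six members, in every pair that differs in both, the lower barrier in electronic energy above the complex of the two partners at ωB97M-V/def2-TZVP//B3LYP-D3(BJ)/def2-SVP in the gas phase goes with the lower reaction energy between the minima at the two ends of the path; in one further pair the barrier differs though the reaction energy does not.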